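Which bonds must be made and broken, and between which labelled atoms, in `C1CCC([C:1]2=[CH:4][C:8](=[O:10])[C:6](=[O:5])[O:3]2)C1>>C1CCC([C:1]([CH:4]=[C:8]=[O:10])=[O:3])C1.[C-:6]#[O+:5]`? As drawn, from left to right, this step is a loss of carbon monoxide from a furan-2,3-dione to an alpha-oxoketene. O3-C6 and C6-C8 are the two bonds that break, and every bond on the right joins atoms already bonded on the left. On the left stands one molecule, `[O:10]=[C:8]1[CH:4]=[C:1](C2CCCC2)[O:3][C:6]1=[O:5]`, a five-membered ring of four carbons and one oxygen with a cyclopentyl substituent. In this ring, O3 is the oxygen, C6 and C8 are adjacent carbonyl carbons bearing O5 and O10, and C1 and C4 share the carbon-carbon double bond. C1 carries the cyclopentyl group and C4 carries one hydrogen. On the right stand two molecules. One is `[O:10]=[C:8]=[CH:4][C:1](=[O:3])C1CCCC1`, an open chain in which C1 is a ketone carbon with O3 as its carbonyl oxygen. O3-C1 rises to a double bond, C4-C1 drops to a single bond, and C8-C4 rises to a double bond. C8 is now the central carbon of the ketene unit, with C4 on one side and O10 on the other. The other molecule is `[C-:6]#[O+:5]`, carbon monoxide, made of C6 and O5 alone. C6-O5 rises to a triple bond, and the drawing places a formal negative charge on C6 and a formal positive charge on O5. A reaction energy here is the product side's energy less the reactant side's, taken between the separate, relaxed molecules of the two sides; in this class one molecule becomes two; energies, geometries and harmonic frequencies alike come from B3LYP-D3(BJ)/def2-SVP, gas phase. The correction of this step is -4.4 kcal/mol: its reaction energy is 20.5 kcal/mol in electronic energy and 16.1 kcal/mol with zero-point energy. Every vibration keeps some energy even at absolute zero, its zero-point energy; where one molecule splits, some of its vibrations turn into translation and rotation of the two parts, which takes from the product side's zero-point energy. Whatever the class, over 8,144 computed steps in which one molecule becomes two, the largest with 24 non-hydrogen atoms, the middle one of the corrections is -3.8 kcal/mol; four in five stay between -5.0 kcal/mol and -2.4 kcal/mol; for any such step of a class not counted here: take 3.8 kcal/mol off its electronic reaction energy; margin 1.4 kcal/mol. Among 350 counted steps of this class the median correction is -4.3 kcal/mol; -4.5 kcal/mol to -3.9 kcal/mol holds four in five; this step's own correction lies inside that range. On a further step of the class the estimate of the reaction energy with zero-point energy is its electronic reaction energy less 4.3 kcal/mol, give or take 0.4 kcal/mol, as far as that range reaches from the median; neither margin says how accurate a reaction energy is at this level: each measures the spread of the correction. On this step, by the count of molecules alone, 20.5 kcal/mol less 3.8 kcal/mol gives 16.7 kcal/mol, 0.6 kcal/mol from the computed 16.1 kcal/mol: inside the count's margin of 1.4 kcal/mol. With the class known, 20.5 kcal/mol less 4.3 kcal/mol comes to 16.2 kcal/mol, which leaves 0.1 kcal/mol to the computed 16.1 kcal/mol, inside the class's margin of 0.4 kcal/mol; of the two the class's rule lands nearer.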